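`CC[B:1](CC)[CH2:7][C:4](COC(C)=O)=[O:5]`

How high is the climb when boron moves from carbon to oxygen in these ketones, and what else changes along with it as the group on C4 changes? That is a good question, and the drawing is the place to start. In every member B1 carries two ethyl groups and is bonded to C7, a methylene carbon. C7 is bonded to C4, the carbonyl carbon, and O5 is the carbonyl oxygen. Here is the acetoxymethyl member as a reaction: `CC[B:1](CC)[CH2:7][C:4](COC(C)=O)=[O:5]>>CC[B:1](CC)[O:5][C:4](COC(C)=O)=[CH2:7]`. Read the two sides against each other. B1-O5 forms and B1-C7 breaks, while C7-C4 rises to a double bond and C4-O5 drops to a single bond. The same reading applies to each member, and the only thing that differs is the group on C4.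

That group stands right beside the reacting atoms. In the acetoxymethyl member it begins with a methylene carbon that carries the ester oxygen. In `CC[B:1](CC)[CH2:7][C:4](=[O:5])C1OCCO1`, the 1,3-dioxolan-2-yl member, C4 is bonded to a ring carbon that carries both ring oxygens. In `CC[B:1](CC)[CH2:7][C:4](=[O:5])c1ccncc1`, the 4-pyridyl member, and `CC[B:1](CC)[CH2:7][C:4](=[O:5])c1cccnc1`, the 3-pyridyl member, C4 is bonded directly to a carbon of the pyridyl ring. The nitrogen stands opposite that carbon in the 4-pyridyl member, and in the 3-pyridyl member one ring carbon lies between them. So the members fall into two pairs: a pyridyl ring on C4, or a saturated carbon on C4.

What might one foresee from this alone? The forecaster pictured an enolate-like saddle point, and it thought that a group on C4 could lower the barrier by stabilising that fragment. The forecaster reasoned that a pyridyl ring would conjugate with the forming double bond and pull charge away from C7. The forecaster judged that the 4-pyridyl group would do this more effectively, because its nitrogen would communicate directly with the position bearing C4. In the 3-pyridyl group the nitrogen should act mainly inductively, which would leave that member slightly above the 4-pyridyl member. The two saturated groups should offer no such conjugation. The forecaster expected that the acetoxymethyl member would come next, because its ester oxygen should withdraw charge inductively. The forecaster reasoned that the 1,3-dioxolan-2-yl member would be highest, because its oxygens would push electrons toward the forming enolate (a mistaken premise, since they stand on a saturated carbon and withdraw charge inductively) and its ring would hinder the tight geometry.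

Now we can turn to numbers. Here the level is ωB97M-V/def2-TZVP//B3LYP-D3(BJ)/def2-SVP in the gas phase, energies are told in electronic energy and a barrier is measured from the reactant at its lowest located minimum, save where something else is named. Concerning the four barriers, the blind forecast that the barriers would rise in the order the 4-pyridyl member, the 3-pyridyl member, the acetoxymethyl member and the 1,3-dioxolan-2-yl member holds as far as the calculation tells them apart: in rising order of the barrier in electronic energy above the reactant at its lowest located minimum at ωB97M-V/def2-TZVP//B3LYP-D3(BJ)/def2-SVP in the gas phase: the 3-pyridyl member, 8.1 kcal/mol, and the 4-pyridyl member, 8.5 kcal/mol, about the same; the acetoxymethyl member, 11.7 kcal/mol; the 1,3-dioxolan-2-yl member, 14.2 kcal/mol. Across the series the calculation gives a range of 6.1 kcal/mol between the lowest and the highest value of the barrier in electronic energy above the reactant at its lowest located minimum at ωB97M-V/def2-TZVP//B3LYP-D3(BJ)/def2-SVP in the gas phase in the series. Beside it stands a range of 7.0 kcal/mol between the lowest and the highest value of the barrier in electronic energy above the reactant at its lowest located minimum at B3LYP-D3(BJ)/def2-SVP in the gas phase in the series.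

Next, let us look at the saddle point itself, and one term needs fixing for that: by bond order is meant the Wiberg bond order in the IAO basis, at B3LYP-D3(BJ)/def2-SVP. The transition state is central in all four members. The distances there come to 1.57 Å for B1-O5 and 1.88 Å for B1-C7 at the transition state of the 4-pyridyl member, and to 1.56 Å for B1-O5 and 1.90 Å for B1-C7 at the transition state of the 3-pyridyl member. The other pair of members has 1.57 Å for B1-O5 and 1.90 Å for B1-C7 at the transition state of the acetoxymethyl member, and 1.59 Å for B1-O5 and 1.86 Å for B1-C7 at the transition state of the 1,3-dioxolan-2-yl member. As for progress in bond order, B1-O5 has made 59% of its change in bond order at the transition state of the 4-pyridyl member, and B1-C7 has made 43% of its change in bond order. Turning to the 3-pyridyl ring, B1-O5 has made 60% of its change in bond order at the transition state of the 3-pyridyl member, and B1-C7 has made 44% of its change in bond order. With the ester group on board, B1-O5 has made 59% of its change in bond order at the transition state of the acetoxymethyl member, and B1-C7 has made 43% of its change in bond order. For the acetal ring, B1-O5 has made 59% of its change in bond order at the transition state of the 1,3-dioxolan-2-yl member, and B1-C7 has made 40% of its change in bond order.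

One quantity remains, and it compares the two ends of each reaction. The calculation gives a reaction energy of -16.5 kcal/mol in electronic energy between the reactant and the product, each at its lowest located minimum at ωB97M-V/def2-TZVP//B3LYP-D3(BJ)/def2-SVP in the gas phase for the 4-pyridyl member. Next comes a reaction energy of -15.2 kcal/mol in electronic energy between the reactant and the product, each at its lowest located minimum at ωB97M-V/def2-TZVP//B3LYP-D3(BJ)/def2-SVP in the gas phase for the 3-pyridyl member. Beside these stands a reaction energy of -14.9 kcal/mol in electronic energy between the reactant and the product, each at its lowest located minimum at ωB97M-V/def2-TZVP//B3LYP-D3(BJ)/def2-SVP in the gas phase for the 1,3-dioxolan-2-yl member. Then comes a reaction energy of -14.1 kcal/mol in electronic energy between the reactant and the product, each at its lowest located minimum at ωB97M-V/def2-TZVP//B3LYP-D3(BJ)/def2-SVP in the gas phase for the acetoxymethyl member. Does the reaction energy go along with the barrier here? Among the four members, in every pair that differs in both, the lower barrier in electronic energy above the reactant at its lowest located minimum at ωB97M-V/def2-TZVP//B3LYP-D3(BJ)/def2-SVP in the gas phase goes with the lower reaction energy between the reactant and the product, each at its lowest located minimum; in two further pairs the barrier differs though the reaction energy does not.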